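Student: In `C[C@H]1N[C@H]1[C@H]1CN1`, what happens along the path when a hydrogen moves from a ring carbon to the ring nitrogen next to it?

Tutor: Let us start with what the drawing shows. The labelled reactant is `C[C@H]1N[C@H]1[C@@H]1[NH:3][CH2:6]1`. There are two three-membered rings, each made of two carbons and one nitrogen, joined by a single carbon-carbon bond. One ring carries a methyl group and takes no part in the step. The other ring holds the reacting atoms. N3 is the ring nitrogen and carries one hydrogen. C6 is the ring methylene carbon, bonded directly to N3, and H6 is one of its hydrogens. The third atom of that ring is the carbon that bears the other ring as its substituent.

The product is `C[C@H]1N[C@H]1[C@@H]1[NH2+:3][CH-:6]1`. Two bonds change: C6-H6 breaks and N3-H6 forms. N3 then carries two hydrogens and a formal positive charge, while C6 keeps one hydrogen and a formal negative charge. The reacting atoms N3, C6 and H6 make a ring of three atoms at the transition state.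

What would one expect from the structures alone? The forecaster reasoned that a hydrogen shift between two neighbouring saturated atoms should be costly, since a carbon-hydrogen bond would have to be given up while the hydrogen bridges carbon and nitrogen. It reasoned that the product, with its opposite charges on adjacent atoms, should lie high above the neutral reactant. The forecaster concluded that the transition state would therefore look like the product. The forecaster thought the hydrogen would have to leave C6 in order to reach N3, so that the breaking would run ahead of the forming. It expected no intermediate, only a single continuous motion through a single transition state.

Now we follow the path. Two conventions come in here: the level is B3LYP-D3(BJ)/def2-SVP in the gas phase and the energies are given in electronic energy, unless something else is named; a barrier is counted from the minimum at the reactant end of the path. Also, by bond order is meant the Wiberg bond order in the IAO basis.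

Look at H6 near the reactant end and ask where it stands between its two partners. The calculation finds that 20% into the stretch of the path in which the bonds change, the electronic energy at B3LYP-D3(BJ)/def2-SVP in the gas phase stands at 57.9 kcal/mol above the minimum at the reactant end of the path; N3-H6 is 1.47 Å long (bond order 0.16), C6-H6 is 1.17 Å long (0.77).

Next, where is the top of the path? According to the calculation, the transition state lies at 53% of the stretch of the path in which the bonds change. The calculation gives a 69.9 kcal/mol barrier in electronic energy above the minimum at the reactant end of the path at B3LYP-D3(BJ)/def2-SVP in the gas phase. A second level on the same geometries gives a 69.0 kcal/mol barrier in electronic energy above the minimum at the reactant end of the path at ωB97M-V/def2-TZVP//B3LYP-D3(BJ)/def2-SVP in the gas phase. On the height: the blind forecast of 70.0 kcal/mol for the barrier in electronic energy above the minimum at the reactant end of the path at B3LYP-D3(BJ)/def2-SVP in the gas phase came out 0.1 kcal/mol too high, which counts as a hit. On the position of the top: the blind forecast that the transition state would be late holds: judged by how far the bond changes have come, the transition state is late.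

Now go on to the product end and look again at the two distances from H6, and at the energy there. The calculation finds that 95% into the stretch of the path in which the bonds change, the electronic energy at B3LYP-D3(BJ)/def2-SVP in the gas phase stands at 65.7 kcal/mol above the minimum at the reactant end of the path; N3-H6 is 1.04 Å long (bond order 0.83), C6-H6 is 1.87 Å long (0.06).

How do the two bonds share the stretch between these points? The calculation finds that C6-H6 is half changed at 44% of the stretch of the path in which the bonds change, and that N3-H6 is half changed at 46% of that stretch. On the sequence: the blind forecast that C6-H6 would change before N3-H6 along the path stays open: the calculation does not settle it. On the number of stages: the forecast that the path would run in one stage holds: along the path the bonds change in one stage.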